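`C[c:9]1[nH][cH:2][c:3](N)[cH:8]1`

One bond has to be made, and it is C9-C2. In the reactant `C[c:9]1[nH][cH:2][c:3](N)[cH:8]1` these two carbons are the ring atoms on either side of the ring nitrogen; C9 carries the methyl group, and C2 carries a hydrogen. They share the nitrogen as a neighbour, yet they have no bond between them. In the product `C[C:9]12N[CH:2]1[C:3](N)=[CH:8]2` the C9-C2 bond forms, so the five-membered ring is cut across into two small rings that share this new bond: a three-membered ring holding the nitrogen, and a four-membered ring of carbons only.

Nothing is broken outright. The remaining changes are shifts within the carbon chain that runs through C3, the carbon that bears the amino group. As drawn, C3-C2 drops to a single bond, C3-C8 rises to a double bond, and C9-C8 drops to a single bond. The whole change is `C[c:9]1[nH][cH:2][c:3](N)[cH:8]1>>C[C:9]12N[CH:2]1[C:3](N)=[CH:8]2`.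

A sceptic wants several things settled by numbers. How long is C9-C2 where the bond changes start, and what has the molecule already paid in energy there? Where on the path does the transition state lie? How high is it? And what remains of that height near the product end?

None of this can be discussed until the terms are fixed. On the energies, energies are given in electronic energy at B3LYP-D3(BJ)/def2-SVP in the gas phase, unless something else is named, and a barrier is counted from the minimum at the reactant end of the path. On the electronic bookkeeping, the charges are IAO charges and the bond orders are of Wiberg's kind, in the IAO basis.

Now to the reactant end of the path, with the eye on the gap between the two carbons flanking the nitrogen. In the calculation, 1% into the stretch of the path in which the bonds change, the electronic energy at B3LYP-D3(BJ)/def2-SVP in the gas phase stands at 92.8 kcal/mol above the minimum at the reactant end of the path; C9-C2 is 2.15 Å long (bond order 0.18).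

The next thing to know is whether the path has any pause or intermediate on its way. Here the path runs in one stage.

Then the question of the top. Along the computed path, the transition state lies at 29% of the stretch of the path in which the bonds change. A position on the path is one measure, and the progress of the bonds is another; judged by how far the bond changes have come, the transition state is central. For the new bond alone, C9-C2 reaches half of its change at 34% of the stretch of the path in which the bonds change.

How high is that top? The path's own answer is a 96.6 kcal/mol barrier in electronic energy above the minimum at the reactant end of the path at B3LYP-D3(BJ)/def2-SVP in the gas phase. A single method is a thin basis for such a figure, and a second one, applied to the same geometries, returns a 93.7 kcal/mol barrier in electronic energy above the minimum at the reactant end of the path at ωB97M-V/def2-TZVP//B3LYP-D3(BJ)/def2-SVP in the gas phase.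

What is left to check is the product end. The thing to look at there is again the contact across the former five-membered ring, now the shared edge of the two small rings, and the energy that goes with it. Close to the end of the bond changes the molecule looks like this: 96% into the stretch of the path in which the bonds change, the electronic energy at B3LYP-D3(BJ)/def2-SVP in the gas phase stands at 77.8 kcal/mol above the minimum at the reactant end of the path; C9-C2 is 1.59 Å long (bond order 0.89).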